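`C[C:3](=O)[O:6]/[CH:7]=[CH:5]\[CH:2]=[N:8]\c1ccccc1`

Which bonds change in this step, and what stands at the reacting atoms? An acetyl group sits on O6 of the reactant `C[C:3](=O)[O:6]/[CH:7]=[CH:5]\[CH:2]=[N:8]\c1ccccc1`, with C3 as its carbonyl carbon, and a phenyl ring sits on N8. The product is `C[C:3](=O)[N:8](c1ccccc1)/[CH:2]=[CH:5]\[CH:7]=[O:6]`. The step drawn here, read from left to right, is a 1,5-shift of an acyl group from oxygen to nitrogen. The reactant is an enol ester at one end of its chain and an imine at the other: O6 is bonded to C7, C7 is double-bonded to C5, C5 is bonded to C2, and C2 is double-bonded to N8, with O6 and C2 drawn cis across C5-C7. Each of C7, C5 and C2 bears one hydrogen. In the product, N8 is an amide nitrogen bearing the acetyl group, the phenyl ring and C2, and C7 is the carbon of an aldehyde, with N8 and C7 drawn cis across C2-C5. N8-C3 forms and O6-C3 breaks. Along the chain, C2-C5 rises to a double bond, C7-O6 rises to a double bond, N8-C2 drops to a single bond and C5-C7 drops to a single bond. The geometries come from B3LYP-D3(BJ)/def2-SVP and stay the same at both levels; each reaction energy is taken between the reactant and the product, each at its lowest located minimum; all energies are electronic energies in the gas phase. The reaction energy of this step is -2.5 kcal/mol at B3LYP-D3(BJ)/def2-SVP, -1.8 kcal/mol at ωB97M-V/def2-TZVP: the reaction energy shifts by +0.7 kcal/mol. Among the 156 steps counted for this class, the same change of level shifts the reaction energy by +2.6 kcal/mol in the median, by +0.7 kcal/mol to +3.4 kcal/mol in eight of ten; among those counted, this step lies at the lower end of that span. With a further step of this class in hand, add 2.6 kcal/mol to the value at B3LYP-D3(BJ)/def2-SVP, and the result estimates that step's reaction energy at ωB97M-V/def2-TZVP, give or take 1.9 kcal/mol, as far as that span reaches from the median; that margin is on the change of level alone. On this step: -2.5 kcal/mol plus 2.6 kcal/mol gives 0.1 kcal/mol; at ωB97M-V/def2-TZVP the calculation gives -1.8 kcal/mol; the two values lie 1.9 kcal/mol apart, inside the margin.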